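What can be read off the drawing at the reacting atoms? The reaction is `CO[c:1]1[cH:7][cH:3]oc(=O)[cH:5]1.C[C:8]#[C:2]C(F)(F)F>>CO[C:1]1=[CH:7][C@H:3]2OC(=O)[C@@H:5]1[C:2](C(F)(F)F)=[C:8]2C`. As drawn, from left to right, this step is a Diels-Alder reaction of a 2-pyrone with an alkyne.

Which groups sit on or next to the reacting carbons of the pyrone? Its ring has six members, five carbons and one oxygen. C3 carries a hydrogen and is bonded to the ring oxygen. C5 carries a hydrogen and is bonded to the carbonyl carbon of the ring. Between these two atoms, on one side of the ring, stand C1 and C7: C1 carries the methoxy group and is bonded to C5, while C7 carries a hydrogen and is bonded to C3.

What sits on the alkyne? C2 carries the trifluoromethyl group and C8 carries the methyl group. Neither carbon bears a hydrogen.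

Which bonds change? Two bonds form, C5-C2 and C3-C8. The carbon with the trifluoromethyl group joins the carbon bonded to the carbonyl carbon, and the carbon with the methyl group joins the carbon bonded to the ring oxygen. Written with localised bonds, the pyrone ring has a double bond at each of C5-C1 and C7-C3 and a single bond at C1-C7. C5-C1 and C7-C3 each drop to a single bond, and C1-C7 rises to a double bond. C2-C8, a triple bond in the alkyne, is a double bond in the product.

What skeleton results? In the product, C3 and C5 are bridgeheads joined by three bridges of two atoms each: C7 and C1, C8 and C2, and the ring oxygen with the carbonyl carbon.

The structures are the gas-phase ones throughout, and a solvent model is laid on them in single-point calculations; the zero of every barrier is the separated molecules; every barrier here is an electronic energy at B3LYP-D3(BJ)/def2-SVP. For this step the calculation gives a barrier of 19.7 kcal/mol in the gas phase and of 21.1 kcal/mol in a conductor-like polarizable continuum model of acetonitrile, a shift of +1.4 kcal/mol with the change of medium. In the class as counted, 389 steps, eight of ten shifts lie from +0.4 kcal/mol to +2.2 kcal/mol, around a median of +1.3 kcal/mol; this step, itself counted, lies within that span. For a further step that belongs to this class, its barrier in the gas phase plus 1.3 kcal/mol stands for the one in the conductor-like model of acetonitrile, the margin being 0.9 kcal/mol, the span's greatest distance from the median; the margin tells how well the one medium's barrier can stand in for the other's, nothing on the continuum model's accuracy; more than half of the median shift is margin here (0.9 kcal/mol of 1.3 kcal/mol): the direction carries to a further step, the size much less so. For the step at hand, 19.7 kcal/mol plus 1.3 kcal/mol gives 21.0 kcal/mol; the calculation in the conductor-like model of acetonitrile gives 21.1 kcal/mol; the gap, 0.1 kcal/mol, lies inside the margin; with nothing added the gap would be 1.4 kcal/mol.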